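`O=[C:2]=[CH2:9].C[C:4](C)=[C:1]=O`

Read from the drawn structures, the two reactions differ at one atom. Each joins `C[C:4](C)=[C:1]=O`, in which C4 carries two methyl groups and is double-bonded to C1, to a second cumulene whose C9 is double-bonded to C2. In the hydrogen member that second molecule is `[CH2:9]=[C:2]=O`, with two hydrogens on C9; in the ethyl member it is `CC[CH:9]=[C:2]=O`, with one hydrogen and an ethyl group on C9. The partner with the two methyl groups is common to both. Two bonds form, C9-C1 and C2-C4, while C9-C2 and C4-C1 each drop to a single bond. The product in both cases is a four-membered ring bearing two carbonyl groups. The varied group sits on C9, one of the atoms that takes on a new bond, and next to C2, which takes on the other.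

The forecaster pictured the attack of C4 on C2 as the leading event. It reasoned that an ethyl group on C9 would make C2 a poorer electrophile and would slow that bond. It thought that the same group would make C9 a better nucleophile toward C1, but it judged this gain to be the smaller factor. It assumed that the ethyl group would also stand in the way at C9. The forecaster concluded that the hydrogen member would have the lower barrier, and it guessed a size for the gap.

What follows is electronic energy at ωB97M-V/def2-TZVP on geometries from B3LYP-D3(BJ)/def2-SVP in the gas phase wherever nothing else is named, with each barrier counted from the separated molecules. On the order of the two members, the blind forecast that the hydrogen member would have the lower barrier does not hold: the barrier in electronic energy above the separated molecules at ωB97M-V/def2-TZVP//B3LYP-D3(BJ)/def2-SVP in the gas phase for the hydrogen member, 22.7 kcal/mol, is higher than that for the ethyl member, 20.9 kcal/mol. For the size of the difference, the blind forecast of 2.0 kcal/mol for the gap by which the hydrogen member would lie below the other, both barriers taken in electronic energy above the separated molecules at ωB97M-V/def2-TZVP//B3LYP-D3(BJ)/def2-SVP in the gas phase, came out 3.8 kcal/mol too large. In the calculation, the barrier in electronic energy above the separated molecules at ωB97M-V/def2-TZVP//B3LYP-D3(BJ)/def2-SVP in the gas phase of the ethyl member lies 1.8 kcal/mol below that of the hydrogen member.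

Bond orders are Wiberg bond orders in the IAO basis and charges are IAO charges, at B3LYP-D3(BJ)/def2-SVP. The group stands on C9. The bond to ask about next is C9-C1, the new bond at that atom. The optimised structures have lengths of 1.67 Å for C9-C1 and 2.73 Å for C2-C4 at the transition state of the hydrogen member and lengths of 1.64 Å for C9-C1 and 2.69 Å for C2-C4 at the transition state of the ethyl member. Set side by side, the two members are about the same in the C9-C1 distance, the charge on C2, the charge on C4 and the charge on C1, all at the transition state. The question then moves to C2-C4, the new bond at the neighbour of C9. C2-C4 at the transition state of the ethyl member, 2.69 Å, is shorter than that bond at the transition state of the hydrogen member, 2.73 Å. Turning to each member on its own, at the transition state of the hydrogen member, C2-C4 is less advanced than C9-C1, and C9-C1 is further along than C2-C4 at the transition state of the ethyl member. The forecaster's guess that the attack of C4 on C2 would lead does not hold in either member. The transition state is central in both members.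

The atom that carries the group differs in charge: the charge on C9 at the transition state of the ethyl member, -0.21 e, is more positive than that at the transition state of the hydrogen member, -0.36 e. At the end of the step, the reaction energy in electronic energy between the separate, relaxed molecules of the two sides at ωB97M-V/def2-TZVP//B3LYP-D3(BJ)/def2-SVP in the gas phase for the hydrogen member, -28.8 kcal/mol, is higher than that for the ethyl member, -32.5 kcal/mol. One further pair of barriers closes the comparison: the barrier in electronic energy above the separated molecules at B3LYP-D3(BJ)/def2-SVP in the gas phase for the hydrogen member, 18.2 kcal/mol, is higher than that for the ethyl member, 16.5 kcal/mol.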